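`c1ccc(O[C:6]([CH:9]=[C:2]=[O:1])=[O:10])cc1.CO[C:8]#[CH:4]>>CO[c:8]1[o:10][c:6](Oc2ccccc2)[cH:9][c:2](=[O:1])[cH:4]1`

`c1ccc(O[C:6]([CH:9]=[C:2]=[O:1])=[O:10])cc1.C[C:8]#[CH:4]>>C[c:8]1[o:10][c:6](Oc2ccccc2)[cH:9][c:2](=[O:1])[cH:4]1`

The two reactions drawn here belong to one class: read from left to right, each is a [4+2] cycloaddition of an alpha-oxoketene with an alkyne to a 4H-pyran-4-one.

The two reactions differ at a single place: the methoxy member carries a methoxy group on C8 of the alkyne, the methyl member a methyl group there, and C8 is itself one of the atoms that gains a new bond. C8 is one end of the triple bond C8-C4, and C4 at the other end carries one hydrogen. The second reactant is the same molecule in both members, a phenyl ester. Its carbon C6 carries the phenoxy group, the carbonyl oxygen O10 and C9; C9 carries one hydrogen and is doubly bonded to the ketene carbon C2, which is doubly bonded in turn to O1.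

Two bonds form: O10-C8 joins the ester's carbonyl oxygen to the alkyne carbon that bears the changed group, and C2-C4 joins the ketene carbon to the alkyne carbon that bears hydrogen. No bond breaks. O10-C6 drops to a single bond, and so does C9-C2; C6-C9 gains double-bond character; C8-C4, drawn triple in the alkyne, is drawn double in the product.

Each product holds a six-membered ring with one oxygen in it. That ring runs through O10, C6, C9, C2, C4 and C8. O1 stands as a carbonyl oxygen on C2, the phenoxy group remains on C6, and C8 bears the methoxy group in the product of the methoxy member and the methyl group in the product of the methyl member.

Every barrier below is an electronic energy in the gas phase; both members' barriers are counted from the separated molecules; which barrier is the lower is said only for gaps over 1.0 kcal/mol; no structure is optimised anew for either level: the geometries are those of B3LYP-D3(BJ)/def2-SVP.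

At B3LYP/def2-SVP the calculation gives 8.3 kcal/mol for the methoxy member and 19.0 kcal/mol for the methyl member: the two lie 10.7 kcal/mol apart, and the methoxy member has the lower barrier.

At B3LYP-D3(BJ)/def2-SVP the barrier is 2.9 kcal/mol for the methoxy member and 13.8 kcal/mol for the methyl member: the two lie 10.9 kcal/mol apart, and the methoxy member has the lower barrier.

The barriers move by -5.4 kcal/mol for the methoxy member and by -5.2 kcal/mol for the methyl member between B3LYP/def2-SVP and B3LYP-D3(BJ)/def2-SVP; the gap between the two, counted as the methyl member's barrier less the methoxy member's, changes from +10.7 kcal/mol to +10.9 kcal/mol, by 0.2 kcal/mol.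

Over 301 counted pairs, made of 218 reactions of this class, the sizes of the moves have these medians: 5.7 kcal/mol for a barrier, 0.3 kcal/mol for a gap; for eight of ten gaps the move is 0.6 kcal/mol or less; of the 178 pairs whose gap is called at B3LYP/def2-SVP, the order at B3LYP-D3(BJ)/def2-SVP is the same in 172, the reverse in none and too close to call in 6; the class's count takes in this pair too.

If a further pair of this class is in question, the estimate of the gap at B3LYP-D3(BJ)/def2-SVP is the gap at B3LYP/def2-SVP, to within 0.6 kcal/mol in eight cases of ten; a barrier by itself moves by 5.7 kcal/mol in the median, at least twice as far as a gap (0.3 kcal/mol); what is counted is what the change of level does to a pair's gap, not the error of either level.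

This pair's own move of the gap, 0.2 kcal/mol, lies within the 0.6 kcal/mol that covers eight cases of ten; the order of the two holds, with the methoxy member the lower at B3LYP/def2-SVP as at B3LYP-D3(BJ)/def2-SVP.

How often such an estimate holds was counted on some computed cases of the class; for further cases it may hold less often.

Outside that comparison, on the same geometries, the more reliable ωB97M-V/def2-TZVP gives barriers of 9.6 kcal/mol for the methoxy member and 21.3 kcal/mol for the methyl member.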